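`C[C:9]#[N+:2][S-:6].C[C:5](C)=[CH:1]C=O>>C[C:9]1=[N:2][S:6][C:5](C)(C)[C@H:1]1C=O`

`C[C:9]#[N+:2][S-:6].C[C:5](C)=[CH:1]c1ccoc1>>C[C:9]1=[N:2][S:6][C:5](C)(C)[C@H:1]1c1ccoc1`

The two reactions drawn here belong to one class: read from left to right, each is a 1,3-dipolar cycloaddition of a nitrile sulfide to an alkene.

The single change between the two structures is the group on C1: the formyl member carries a formyl group there, and the 3-furyl member carries a 3-furyl group, a five-membered ring of four carbons and one oxygen, joined to C1 through a ring carbon that is not bonded to the oxygen. C1 is itself a reacting atom, so the changed group stands directly on an atom that gains a bond. The partner common to both members is a nitrile sulfide: C9 carries a methyl group and is triply bonded to N2, which bears a formal positive charge, and N2 is bonded to S6, which bears a formal negative charge. The other partner in each member is an alkene with a C1-C5 double bond; C5 carries two methyl groups, and C1 carries one hydrogen beside the changed group. In both members two bonds form, C9-C1 and S6-C5, and no bond breaks. C1-C5 drops to a single bond, and C9-N2, triple in the nitrile sulfide, is a double bond in the product. Each product is a neutral five-membered ring of three carbons, one nitrogen and one sulfur. The ring runs C9, N2, S6, C5, C1, with a methyl group on C9, two methyl groups on C5, and on C1 a hydrogen and the formyl or 3-furyl group.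

Electronic energy and the level B3LYP-D3(BJ)/def2-SVP hold for every barrier here; no lower barrier is named where the two lie within 1.0 kcal/mol; one set of geometries, from the gas phase, serves both media; a barrier means, for both members, the height above the separated molecules. In the gas phase, the formyl member has a barrier of 2.8 kcal/mol and the 3-furyl member one of 6.6 kcal/mol; the gap is 3.8 kcal/mol, and the lower barrier is the formyl member's. In a conductor-like polarizable continuum model of acetonitrile the calculation gives 7.4 kcal/mol for the formyl member and 10.8 kcal/mol for the 3-furyl member; between the two lies a gap of 3.4 kcal/mol, the formyl member being the lower. The barriers move by +4.6 kcal/mol for the formyl member and by +4.2 kcal/mol for the 3-furyl member between the gas phase and the conductor-like model of acetonitrile; with its sign, as the 3-furyl member's barrier less the formyl member's, the gap reads +3.8 kcal/mol and then +3.4 kcal/mol: a move of 0.4 kcal/mol. With 522 pairs of 364 reactions of this class counted, a barrier's move has a median size of 2.9 kcal/mol, a gap's move one of 0.6 kcal/mol, and eight of ten gaps move by no more than 1.2 kcal/mol; among the 284 pairs with a called gap in the gas phase the order is the same in the conductor-like model of acetonitrile for 235, the other way round for 1 and too close to call for 48; the count holds this pair too. Where a further pair of the class comes in, the gap in the gas phase carries over to the conductor-like model of acetonitrile as it is, within 1.2 kcal/mol in eight cases of ten; a barrier by itself moves by 2.9 kcal/mol in the median, at least twice as far as a gap (0.6 kcal/mol); what is counted is how the change of medium carries through a pair, not the error of the continuum model. Worked on this pair: a move of 0.4 kcal/mol, within the 1.2 kcal/mol that eight of ten keep; and the order stands: the lower barrier is the formyl member's in the gas phase and in the conductor-like model of acetonitrile.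

How often such an estimate holds was counted on some computed cases of the class; for further cases it may hold less often.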